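Which bonds have to be made and broken to carry the left side of `O=[N+]([O-])c1ccc([C:8]#[N+:1][N-:3][C:5](c2ccccc2)=[O:7])cc1>>O=[N+]([O-])c1ccc(-[c:8]2[o:7][c:5](-c3ccccc3)[n:3][n:1]2)cc1` over to the right side?

The step drawn here, read from left to right, is a ring closure of an N-acyl nitrile imine to a 1,3,4-oxadiazole.

The one new bond is C8-O7, and it joins the carbon at one end of the open chain to the oxygen at the other end. No link between two atoms is lost outright: what goes on the product side, as drawn, is multiple bonding. On the left, C8-N1 is a triple bond, and in the product C8-N1 drops to a double bond. On the left, C5-O7 is the carbonyl double bond, and in the product C5-O7 drops to a single bond. N3-C5 is single on the left, and in the product N3-C5 rises to a double bond. The open chain carries two formal charges, plus on N1 and minus on N3. In the product, N1 and N3 are drawn uncharged. Each side holds one molecule: on the left the open chain, on the right a five-membered ring of two carbons, two adjacent nitrogens and one oxygen. At the reacting atoms, C8 bears a para-nitrophenyl ring and C5 bears a phenyl ring.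

Both reaction energies are differences between the reactant and the product, each at its lowest located minimum, product side less reactant side; geometries, harmonic frequencies and energies are all computed at B3LYP-D3(BJ)/def2-SVP in the gas phase; throughout this class one molecule becomes another; each species counts as an ideal gas at 1 atm, 298.15 K. This step's reaction energy: -33.1 kcal/mol in electronic energy, -29.6 kcal/mol in free energy; the correction is +3.5 kcal/mol. Zero-point energy and thermal enthalpy give +0.8 kcal/mol of the correction, the entropy term +2.7 kcal/mol. For the 14,077 computed steps of whatever class in which one molecule becomes another, the largest with 26 non-hydrogen atoms, the corrections centre on a median of 0.0 kcal/mol, with four in five between -1.7 kcal/mol and +2.8 kcal/mol; so a step of no known class is estimated by its electronic reaction energy unchanged, with 2.8 kcal/mol as the margin. Among 134 counted steps of this class the median correction is +3.7 kcal/mol; +3.3 kcal/mol to +4.4 kcal/mol holds four in five; this step's own correction lies inside that range. On a further step of the class the estimate of the reaction energy in free energy is its electronic reaction energy plus 3.7 kcal/mol, give or take 0.7 kcal/mol, as far as that range reaches from the median; neither margin says how accurate a reaction energy is at this level: each measures the spread of the correction. On this step the coarser rule adds nothing: -33.1 kcal/mol against -29.6 kcal/mol computed, 3.5 kcal/mol apart, outside the coarser rule's margin of 2.8 kcal/mol. With the class's median instead, -33.1 kcal/mol plus 3.7 kcal/mol makes -29.4 kcal/mol, 0.2 kcal/mol away from the computed -29.6 kcal/mol, inside the class's margin of 0.7 kcal/mol; here the class's rule comes nearer. On the same geometries the more reliable ωB97M-V/def2-TZVP gives this step an electronic reaction energy of -42.5 kcal/mol.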